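At the reactant end of the path stand two molecules, `C/N=[N+](\C)[N-]C(C)=O` and `C=CC1CC1`, and the change as drawn is `CC(=O)[N-:3]/[N+:6](C)=[N:4]/C.C1CC1[CH:9]=[CH2:5]>>CC(=O)[N:3]1[N:6](C)[N:4](C)[C@@H:9](C2CC2)[CH2:5]1`. As drawn, from left to right, this step is a 1,3-dipolar cycloaddition of an azimine to an alkene.

In the molecule with the nitrogens, three of them form a chain. N3 carries the acetyl group and a formal negative charge. N6, in the middle, carries a methyl group and a formal positive charge. N4 carries the other methyl group and is joined to N6 by a double bond. In the alkene, C9 bears the cyclopropyl group and is joined by a double bond to C5, a methylene end.

Two bonds form, N4-C9 and N3-C5, so the ends of the nitrogen chain close onto the two alkene carbons. A ring of five atoms arises: N3, N6, N4, C9 and C5. In the drawing N4-N6 drops to a single bond, and C9-C5 drops to a single bond. The acetyl group stays on N3, each methyl group stays on its nitrogen, and the three-membered ring of the cyclopropyl group stays intact as drawn. The path followed here is the exo one.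

Following these atoms takes two conventions. The bond orders are of Wiberg's kind, in the IAO basis. Barriers are counted from the complex of the two partners; unless something else is named they are given in electronic energy, in the gas phase, at B3LYP-D3(BJ)/def2-SVP. How far apart do N4 and C9, and N3 and C5, stand at the opening of the stretch in which the bonds change? At 2% of the stretch of the path in which the bonds change the electronic energy at B3LYP-D3(BJ)/def2-SVP in the gas phase is 4.3 kcal/mol above the complex of the two partners, with N4-C9 at 2.67 Å (bond order 0.05), N3-C5 at 2.68 Å (0.06).

The chain N3, N6, N4 and the pair C9, C5 remain the atoms to watch. Where on this stretch does the transition state lie? The transition state lies at 47% of the stretch of the path in which the bonds change. Judged by how far the bond changes have come, the transition state is early. Along the path the bonds change in one stage.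

The next matter is the height of that transition state. How high does it stand? The calculation gives a 10.8 kcal/mol barrier in electronic energy above the complex of the two partners at B3LYP-D3(BJ)/def2-SVP in the gas phase. Beside it stands a 15.1 kcal/mol barrier in electronic energy above the complex of the two partners at ωB97M-V/def2-TZVP//B3LYP-D3(BJ)/def2-SVP in the gas phase.

Now back to the atoms of the new ring: N4 with C9, and N3 with C5. What distances and bond orders do these pairs show toward the close of the stretch? At 96% of the stretch of the path in which the bonds change the electronic energy at B3LYP-D3(BJ)/def2-SVP in the gas phase is 22.4 kcal/mol below the complex of the two partners, with N4-C9 at 1.65 Å (bond order 0.89), N3-C5 at 1.56 Å (0.91). At 96% of that stretch the path is not yet at its end: the energy there lies 13.8 kcal/mol above the minimum at the product end of the path. The step as a whole comes with a reaction energy of -36.2 kcal/mol in electronic energy between the minima at the two ends of the path at B3LYP-D3(BJ)/def2-SVP in the gas phase.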